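Which bonds have to be made and broken in `CC[CH2:9]/[C:8](C)=[CH:6]\[CH:7]=[CH:5]/[CH:2]=[CH2:1]>>CC\[CH:9]=[C:8](C)/[CH:6]=[CH:7]\[CH:5]=[CH:2]/[CH3:1]`, and what stands at the reacting atoms?

As drawn, from left to right, this step is a [1,7]-sigmatropic hydrogen shift.

The bond to be made is H9-C1, and the bond to be broken is H9-C9. The hydrogen H9 leaves C9 and arrives at C1, the two outer atoms of a stretch of seven carbons: C9, C8, C6, C7, C5, C2 and C1. The reactant is a neutral, open-chain triene with no heteroatom. Its three double bonds are C8-C6, C7-C5 and C2-C1, and the single bonds C6-C7 and C5-C2 join them. C1 is a terminal methylene carbon bearing two hydrogens, and its neighbour C2 bears one hydrogen. C5, C7 and C6 each carry one hydrogen and no substituent. C8 carries a methyl group and no hydrogen. C9 is a saturated carbon bonded to C8: it holds H9, a second hydrogen and an ethyl group. The carbon skeleton stays as drawn, since no carbon-carbon bond forms or breaks. Each bond of the stretch changes its order in the same step: C9-C8 rises to a double bond, C8-C6 drops to a single bond, C6-C7 rises to a double bond, C7-C5 drops to a single bond, C5-C2 rises to a double bond, and C2-C1 drops to a single bond. The product is an open-chain triene in which C1 is a methyl carbon bearing the former H9, and C9 is a doubly bonded carbon bearing one hydrogen and the ethyl group.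

Both barriers are electronic energies in the gas phase, counted from the reactant at its lowest located minimum, on geometries from B3LYP-D3(BJ)/def2-SVP. This step's barrier is 27.9 kcal/mol at M06-2X/def2-TZVP and 29.0 kcal/mol at ωB97M-V/def2-TZVP: it moves by +1.1 kcal/mol. Among the 210 steps of its class computed alike the median move is +1.3 kcal/mol; between +0.7 kcal/mol and +1.8 kcal/mol lie eight of ten: this step lies inside that span. Add the class's median to a barrier at M06-2X/def2-TZVP: in eight of ten or more of these steps the sum lay within 0.6 kcal/mol of the barrier at ωB97M-V/def2-TZVP; on a next step of the class allow for as much. For this step too the sum came within the allowance: 29.2 kcal/mol, 0.2 kcal/mol from its barrier at ωB97M-V/def2-TZVP; taken as it is, the barrier at M06-2X/def2-TZVP misses that at ωB97M-V/def2-TZVP by 1.1 kcal/mol; this step is itself among the 210 steps counted.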